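`O=[C:2]=[CH2:4].[H]/N=C(/C)[CH2:1][CH3:5]`

I start with the ring. Six atoms take part: C1, H1, C2, C4, H5 and C5. I trace it once round. C1 holds H1. H1 is bound for C2. C2 is joined to C4. C4 is to receive H5. H5 sits on C5. C5 is joined to C1. The loop is closed.

Now the molecules. One partner is `O=[C:2]=[CH2:4]`. The other is `[H]/N=C(/C)[CH2:1][CH3:5]`. They end as `O=[CH:2][CH3:4]` and `[H]/N=C(/C)[CH:1]=[CH2:5]`. I read the whole change as `O=[C:2]=[CH2:4].[H]/N=C(/C)[CH2:1][CH3:5]>>O=[CH:2][CH3:4].[H]/N=C(/C)[CH:1]=[CH2:5]`.

I list the bonds. C4-H5 forms. C2-H1 forms. C5-H5 breaks. C1-H1 breaks. C1-C5 rises to a double bond. C4-C2 drops to a single bond. Two hydrogens cross from one molecule to the other. That is all the drawing tells me.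

What is open? Where on the path does the transition state lie? Do the hydrogens cross in one stage? Which of the two new bonds has come further at the top? How high is the top?

I need conventions. For how far a bond has changed, the bond orders are of Wiberg's kind, in the IAO basis. For energies, the level is B3LYP-D3(BJ)/def2-SVP in the gas phase and the energies are given in electronic energy, unless something else is named; a barrier is counted from the complex of the two partners.

I begin at the reactant end and look at the four bonds to hydrogen. How long are they there, and what does the structure cost? In the calculation, 2% into the stretch of the path in which the bonds change, the electronic energy at B3LYP-D3(BJ)/def2-SVP in the gas phase stands at 26.8 kcal/mol above the complex of the two partners; C4-H5 is 1.89 Å long (bond order 0.06), C2-H1 is 1.88 Å long (0.04), C5-H5 is 1.08 Å long (0.90), C1-H1 is 1.11 Å long (0.89).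

Next I want the shape of the path. On this, the path runs in one stage. I take that and move on.

Now the top. As for its place, the transition state comes at 50% of the stretch of the path in which the bonds change. By the bonds themselves, judged by how far the bond changes have come, the transition state is central. I look at the two new bonds there. The computed bond orders say that at the transition state, C4-H5 is further along than C2-H1.

I also want to know where each new bond is midway. Along the path, C4-H5 reaches half of its change at 48% of the stretch of the path in which the bonds change, and C2-H1 reaches half of its change at 54% of that stretch. I leave these two as they stand.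

Then the product side. I look at the same four bonds again. Where are H5 and H1 now, and what is the energy? On this side of the top, 73% into the stretch of the path in which the bonds change, the electronic energy at B3LYP-D3(BJ)/def2-SVP in the gas phase stands at 42.9 kcal/mol above the complex of the two partners; C4-H5 is 1.11 Å long (bond order 0.84), C2-H1 is 1.14 Å long (0.77), C5-H5 is 1.74 Å long (0.11), C1-H1 is 1.62 Å long (0.15).

One question is left, the height. The path's own top gives a barrier in electronic energy above the complex of the two partners at B3LYP-D3(BJ)/def2-SVP in the gas phase that comes to 60.5 kcal/mol. On the same geometries, a second calculation yields a barrier in electronic energy above the complex of the two partners at ωB97M-V/def2-TZVP//B3LYP-D3(BJ)/def2-SVP in the gas phase that comes to 69.9 kcal/mol.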